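Start at the reactant end of the path, with the two molecules and the product drawn from them: `Fc1ccc([C:5]#[N+:8][CH2-:4])cc1.[CH:9]#[CH:3]>>Fc1ccc([C:5]2=[N:8][CH2:4][CH:3]=[CH:9]2)cc1`. As a synthetic chemist I read a drawing like this by asking what has to join to what. The first molecule is `[CH2-:4][N+:8]#[C:5]c1ccc(F)cc1`. A benzene ring with a fluorine on it carries C5, C5 is triple-bonded to N8, and N8 is bonded to the methylene carbon C4. Fluorine and C5 sit at opposite corners of the benzene ring. N8 bears the formal plus charge and C4 the formal minus charge. The second molecule is `[CH:9]#[CH:3]`: C3 and C9 joined by a triple bond, with one hydrogen on each.

Lay the two sides of the reaction next to each other and two bonds form, C5-C9 and C4-C3. C9-C3 and C5-N8 are each drawn triple on the left and double on the right. C5 and C4 are the atoms of the first molecule that take up new partners, with N8 between them. The drawn product holds a five-membered ring with one nitrogen in it. The step drawn here, read from left to right, is a 1,3-dipolar cycloaddition of a nitrile ylide to an alkyne. The fluorinated benzene ring stays attached at C5.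

The setting, unless another is named: electronic energy, B3LYP-D3(BJ)/def2-SVP, the gas phase, with a barrier measured from the complex of the two partners. By bond order is meant the Wiberg bond order in the IAO basis, by charge the IAO charge.

The pairs to watch are C5 with C9 and C4 with C3. 25% into the stretch of the path in which the bonds change, the electronic energy at B3LYP-D3(BJ)/def2-SVP in the gas phase stands at 9.5 kcal/mol above the complex of the two partners; C5-C9 is 2.50 Å long (bond order 0.18), C4-C3 is 2.54 Å long (0.18).

Where does the transition state lie? 28% of the stretch of the path in which the bonds change lies before the transition state.

For anyone planning to build this ring, two energies count: the climb and the energy of the whole step. How high is the climb that has to be paid for this ring? The calculation gives a barrier that comes to 9.6 kcal/mol above the complex of the two partners, in electronic energy at B3LYP-D3(BJ)/def2-SVP in the gas phase, and right beside it stands a barrier that comes to 11.2 kcal/mol above the complex of the two partners, in electronic energy at ωB97M-V/def2-TZVP//B3LYP-D3(BJ)/def2-SVP in the gas phase.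

How far have the bond changes come at the transition state? Judged by how far the bond changes have come at the transition state, 19% on average (under 40% early, over 60% late), the transition state is early; the per cent of the stretch says where it lies on the way, which is another measure. Along the path the bonds change in one stage.

Back to the two pairs, C5 with C9 and C4 with C3, at a point further along. 97% into the stretch of the path in which the bonds change, the electronic energy at B3LYP-D3(BJ)/def2-SVP in the gas phase stands at 69.2 kcal/mol below the complex of the two partners; C5-C9 is 1.72 Å long (bond order 0.97), C4-C3 is 1.53 Å long (1.01). At 97% of that stretch the path is not yet at its end: the energy there lies 21.4 kcal/mol above the minimum at the product end of the path. The step comes with a reaction energy that comes to -90.6 kcal/mol between the minima at the two ends of the path, in electronic energy at B3LYP-D3(BJ)/def2-SVP in the gas phase.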